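Start with what sits on the reacting atoms. In `C/[N:6]=[N+:7](/C)[O-:3]`, N6 carries a methyl group and is double-bonded to N7, which carries the second methyl group and the oxygen O3. N7 bears the formal plus charge and O3 the formal minus. In `[CH:2]#[C:4]OC`, C4 carries the methoxy group, C2 carries a hydrogen, and a triple bond joins the two carbons.

Now draw the new connections: N6-C4 forms and O3-C2 forms. That closes the five-membered ring of `CO[C:4]1=[CH:2][O:3][N:7](C)[N:6]1C`, which holds N6, N7, O3, C2 and C4. In the drawing, N6-N7 drops to a single bond, C4-C2 ends as a double bond, and the formal charges are gone.

The saddle point, where the reacting atoms form a ring of five atoms, and the minima on both sides were optimised at B3LYP-D3(BJ)/def2-SVP in the gas phase. Every other level here is a single point on those structures. What does it cost to reach that saddle point, and what is the reaction energy? How far do those two numbers differ from level to level?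

Barriers are counted from the separated molecules; unless something else is named they are given in electronic energy, in the gas phase, at B3LYP-D3(BJ)/def2-SVP. For this step the calculation gives a barrier of 22.6 kcal/mol in electronic energy above the separated molecules at B3LYP-D3(BJ)/def2-SVP in the gas phase. The whole step comes out with a reaction energy of -37.3 kcal/mol in electronic energy between the separate, relaxed molecules of the two sides at B3LYP-D3(BJ)/def2-SVP in the gas phase.

Take the basis set next: B3LYP-D3(BJ)/def2-TZVP changes the basis set alone. On the same structures, the step now has a barrier of 28.0 kcal/mol in electronic energy above the separated molecules at B3LYP-D3(BJ)/def2-TZVP//B3LYP-D3(BJ)/def2-SVP in the gas phase. Its two sides stand at a reaction energy of -30.6 kcal/mol in electronic energy between the separate, relaxed molecules of the two sides at B3LYP-D3(BJ)/def2-TZVP//B3LYP-D3(BJ)/def2-SVP in the gas phase. In electronic energy in the gas phase, the change from B3LYP-D3(BJ)/def2-SVP to B3LYP-D3(BJ)/def2-TZVP//B3LYP-D3(BJ)/def2-SVP raises the barrier, counted from the separated molecules, by 5.4 kcal/mol.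

Then another functional: PBE0-D3(BJ)/def2-TZVP keeps the basis set of the level before. Here the calculation has a barrier of 26.6 kcal/mol in electronic energy above the separated molecules at PBE0-D3(BJ)/def2-TZVP//B3LYP-D3(BJ)/def2-SVP in the gas phase. For the two sides it finds a reaction energy of -38.5 kcal/mol in electronic energy between the separate, relaxed molecules of the two sides at PBE0-D3(BJ)/def2-TZVP//B3LYP-D3(BJ)/def2-SVP in the gas phase. In electronic energy in the gas phase, the change from B3LYP-D3(BJ)/def2-SVP to PBE0-D3(BJ)/def2-TZVP//B3LYP-D3(BJ)/def2-SVP raises the barrier, counted from the separated molecules, by 4.0 kcal/mol.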